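Two new bonds have to be made in `C[CH:5]=[N+:9]=[N-:7].COC[CH:4]=[C:6](C)C>>COC[C@@H:4]1[C@H:5](C)[N:9]=[N:7][C:6]1(C)C`: C5-C4 and N7-C6. As drawn, C5-N9 drops to a single bond and C4-C6 drops to a single bond, while N9-N7 is drawn double on both sides. C5 carries a methyl group and is joined to N9, which is joined to N7. C4 carries the methoxymethyl group, and C6 carries two methyl groups. C5 becomes joined to C4 and N7 to C6, so a ring closes through C4, C5, N9, N7 and C6. As drawn, from left to right, this step is a 1,3-dipolar cycloaddition of a diazo compound to an alkene.

At the saddle point the reacting atoms form a ring of five atoms. The saddle point and the minima on both sides were optimised at B3LYP-D3(BJ)/def2-SVP, and every other level here is a single point on those geometries. What barrier does each level give for this saddle point? What reaction energy does each level give for the step? How far does each barrier lie from the value at the level of the optimisation?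

The level is B3LYP-D3(BJ)/def2-SVP in the gas phase, the energies are given in electronic energy and a barrier is counted from the separated molecules, unless something else is named. The climb to the saddle point starts with a barrier of 10.9 kcal/mol at B3LYP-D3(BJ)/def2-SVP in the gas phase, in electronic energy, above the separated molecules. On the optimised structures, the first single point yields a barrier of 10.8 kcal/mol at PBE0-D3(BJ)/def2-SVP//B3LYP-D3(BJ)/def2-SVP in the gas phase, in electronic energy, above the separated molecules. The second brings a barrier of 14.2 kcal/mol at ωB97X-D/def2-SVP//B3LYP-D3(BJ)/def2-SVP in the gas phase, in electronic energy, above the separated molecules. A third single point gives a barrier of 12.9 kcal/mol at M06-2X/6-31G(d)//B3LYP-D3(BJ)/def2-SVP in the gas phase, in electronic energy, above the separated molecules. The series of barriers closes with a barrier of 15.2 kcal/mol at ωB97M-V/def2-TZVP//B3LYP-D3(BJ)/def2-SVP in the gas phase, in electronic energy, above the separated molecules.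

The step ends in the ring `COC[C@@H]1[C@H](C)N=NC1(C)C`, and the balance between the two sides is the next quantity. The level of the optimisation assigns the step a -36.5 kcal/mol reaction energy at B3LYP-D3(BJ)/def2-SVP in the gas phase, in electronic energy, between the separate, relaxed molecules of the two sides. Next stands a -44.1 kcal/mol reaction energy at PBE0-D3(BJ)/def2-SVP//B3LYP-D3(BJ)/def2-SVP in the gas phase, in electronic energy, between the separate, relaxed molecules of the two sides. The following single point brings a -44.1 kcal/mol reaction energy at ωB97X-D/def2-SVP//B3LYP-D3(BJ)/def2-SVP in the gas phase, in electronic energy, between the separate, relaxed molecules of the two sides. Then comes a -46.0 kcal/mol reaction energy at M06-2X/6-31G(d)//B3LYP-D3(BJ)/def2-SVP in the gas phase, in electronic energy, between the separate, relaxed molecules of the two sides. The series closes with a -42.9 kcal/mol reaction energy at ωB97M-V/def2-TZVP//B3LYP-D3(BJ)/def2-SVP in the gas phase, in electronic energy, between the separate, relaxed molecules of the two sides.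

There remains the distance of each barrier from the level of the optimisation. Taking the single points in the same order, with B3LYP-D3(BJ)/def2-SVP as the reference, PBE0-D3(BJ)/def2-SVP//B3LYP-D3(BJ)/def2-SVP moves the barrier, counted from the separated molecules, by no more than 0.1 kcal/mol, in electronic energy in the gas phase: the two values count as about the same. Next, with B3LYP-D3(BJ)/def2-SVP as the reference, ωB97X-D/def2-SVP//B3LYP-D3(BJ)/def2-SVP gives a barrier, counted from the separated molecules, that is 3.3 kcal/mol higher, in electronic energy in the gas phase. Then, with B3LYP-D3(BJ)/def2-SVP as the reference, M06-2X/6-31G(d)//B3LYP-D3(BJ)/def2-SVP gives a barrier, counted from the separated molecules, that is 2.0 kcal/mol higher, in electronic energy in the gas phase. Finally, with B3LYP-D3(BJ)/def2-SVP as the reference, ωB97M-V/def2-TZVP//B3LYP-D3(BJ)/def2-SVP gives a barrier, counted from the separated molecules, that is 4.3 kcal/mol higher, in electronic energy in the gas phase.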